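Which bonds have to be made and broken in `C[C:5]1=[C:1](c2ccc(C#N)cc2)[CH2:4]O[CH2:8]1>>C[c:5]1[c:1](-c2ccc(C#N)cc2)[cH:4]o[cH:8]1.[H][H]`?

One bond has to be made, H4-H8, and two have to be broken, H4-C4 and C8-H8. As drawn, from left to right, this step is a loss of dihydrogen from a five-membered ring (a 1,4-elimination across the ring).

The reactant is a dihydrofuran. Its ring runs from the oxygen through C4, C1, C5 and C8 back to the oxygen, with a double bond between C1 and C5. C1 carries a phenyl ring with a cyano group at its para position, and C5 carries a methyl group. C4 and C8 are methylene carbons, each bonded to the ring oxygen and each bearing two hydrogens: H4 is one of the pair on C4, and H8 is one of the pair on C8. The carbon neighbour of C4 is C1, the atom with the phenyl ring, and the carbon neighbour of C8 is C5, the atom with the methyl group.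

The product side holds two molecules. One is a furan, in which C4 and C8 each bear one hydrogen. The other is dihydrogen, made of H4 and H8. In the furan as drawn with localised bonds, C1-C5 drops to a single bond, and C4-C1 and C5-C8 each rise to a double bond.

Each reaction energy is taken between the separate, relaxed molecules of the two sides; the energies are electronic, in the gas phase; the geometries come from B3LYP-D3(BJ)/def2-SVP and stay the same at both levels. For this step the calculation gives a reaction energy of 12.5 kcal/mol at B3LYP/def2-SVP and of 14.2 kcal/mol at B3LYP-D3(BJ)/def2-SVP: a shift of +1.7 kcal/mol. For this class (210 counted steps), the shift has a median of +1.7 kcal/mol, eight of ten from +1.4 kcal/mol to +2.1 kcal/mol; this step, one of those counted, lies inside that span. As to a further step of the class, add 1.7 kcal/mol to the value at B3LYP/def2-SVP, and the result estimates its reaction energy at B3LYP-D3(BJ)/def2-SVP, usually to within 0.4 kcal/mol, that span's farthest reach from its median; what the margin covers is the shift's spread among the counted steps, not the error of either level. Worked on this step, 12.5 kcal/mol plus 1.7 kcal/mol makes 14.2 kcal/mol: the value at B3LYP-D3(BJ)/def2-SVP, to the tenth.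

How often such an estimate holds was counted on some computed cases of the class; for further cases it may hold less often.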